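Which end of the one molecule bonds to which end of the other? Look at `[CH:1]#[N+:5][NH-:4]`. C1 carries one hydrogen and is tied to N5, and N5 is tied to N4, which carries a hydrogen and the formal negative charge. Now look at `C[C:7](C(=O)C(F)(F)F)=[CH2:6]`. C6 is a methylene end, while C7 bears a methyl group and a carbonyl group that carries a trifluoromethyl group.

You can join these two in two ways. On the path named substituted carbon at nitrogen, C7 goes to N4 and C6 goes to C1: `[CH:1]#[N+:5][NH-:4].C[C:7](C(=O)C(F)(F)F)=[CH2:6]>>C[C@:7]1(C(=O)C(F)(F)F)[NH:4][N:5]=[CH:1][CH2:6]1`. The new bonds are C1-C6 and N4-C7, and the product `C[C@@]1(C(=O)C(F)(F)F)CC=NN1` has a ring of five atoms. On the path named substituted carbon at carbon, the pairing is swapped: `[CH:1]#[N+:5][NH-:4].C[C:7](C(=O)C(F)(F)F)=[CH2:6]>>C[C@:7]1(C(=O)C(F)(F)F)[CH:1]=[N:5][NH:4][CH2:6]1`. Here the new bonds are C1-C7 and N4-C6, and the product `C[C@:7]1(C(=O)C(F)(F)F)[CH:1]=[N:5][NH:4][CH2:6]1` again has a ring of five atoms. C6-C7 drops to a single bond and C1-N5 drops from a triple to a double bond on both paths.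

So what is open? How far have the new bonds come at each transition state? How high is each barrier?

A word on conventions comes in here: the charges are IAO charges and the bond orders are of Wiberg's kind, in the IAO basis, at B3LYP-D3(BJ)/def2-SVP.

Take the substituted carbon at nitrogen path. The reacting atoms form a ring of five atoms, and the carbonyl group on C7 is s-trans. The optimised structure has lengths of 2.22 Å for C1-C6 and 2.63 Å for N4-C7 at the transition state of the substituted carbon at nitrogen path. Which of the two new bonds has come further? At the transition state of the substituted carbon at nitrogen path, C1-C6 is further along than N4-C7.

Now turn to the rival path. Its reacting atoms also form a ring of five atoms, and the carbonyl group on C7 is s-trans as well. Its saddle point shows lengths of 2.42 Å for C1-C7 and 2.21 Å for N4-C6 at the transition state of the substituted carbon at carbon path.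

Where do these structures stand along their paths? The transition state is early in both paths.

Now you need energies. The setting, unless another is named: electronic energy, ωB97M-V/def2-TZVP//B3LYP-D3(BJ)/def2-SVP, the gas phase, with a barrier measured from the separated molecules.

How high are the two barriers? In the calculation, from the substituted carbon at carbon path to the substituted carbon at nitrogen path the barrier in electronic energy above the separated molecules at ωB97M-V/def2-TZVP//B3LYP-D3(BJ)/def2-SVP in the gas phase goes down by 1.4 kcal/mol, from 3.2 kcal/mol to 1.8 kcal/mol. And the verdict? The substituted carbon at nitrogen path is favoured over the substituted carbon at carbon path, of the paths computed.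

What about the far ends of the two paths? The reaction energy in electronic energy between the separate, relaxed molecules of the two sides at ωB97M-V/def2-TZVP//B3LYP-D3(BJ)/def2-SVP in the gas phase on the substituted carbon at carbon path, -63.1 kcal/mol, is higher than that on the substituted carbon at nitrogen path, -65.1 kcal/mol.

What sets the two transition states apart? Begin with what they share: the two paths are about the same in the charge on C1 and the charge on N4, all at the transition state. Now look at the two alkene carbons. Here you find C6 with a charge of -0.26 e at the transition state of the substituted carbon at nitrogen path beside C7 with a charge of -0.03 e. The rival has C6 with a charge of -0.24 e at the transition state of the substituted carbon at carbon path beside C7 with a charge of -0.06 e.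

And the barriers at the geometry's own level of theory? Last, in the same calculation, the barrier in electronic energy above the separated molecules at B3LYP-D3(BJ)/def2-SVP in the gas phase on the substituted carbon at nitrogen path, -3.1 kcal/mol, is lower than that on the substituted carbon at carbon path, -0.4 kcal/mol.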